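Take the bonds first: in `O=[N+]([O-])[c:3]1nc[cH:6][n:2][n:7]1.CC(C)(c1ncco1)[C:4]#[CH:8]>>CC(C)(c1ncco1)[c:4]1[cH:6]cn[c:3]([N+](=O)[O-])[cH:8]1.[N:2]#[N:7]` you have to make C3-C8 and C6-C4, and you have to break C3-N7 and N2-C6. Look at what you have in front of you. On one side stands `O=[N+]([O-])[c:3]1nc[cH:6][n:2][n:7]1`, a six-membered ring with three nitrogens. C3 carries the nitro group and sits between N7 and the third ring nitrogen. C6 carries a hydrogen and is bonded to N2, and N2 is bonded to N7. On the other side stands `[CH:8]#[C:4]C(C)(C)c1ncco1`. Its triple bond joins C8, which carries a hydrogen, to C4, and C4 is bonded to a carbon with two methyl groups and a five-membered ring. Keep your eyes on the atoms of the new bonds: C8 goes onto C3 and C4 goes onto C6. Now read the product side. N2 and N7 leave the ring as `N#N`, and `CC(C)([c:4]1[cH:6]cn[c:3]([N+](=O)[O-])[cH:8]1)c1ncco1` is a new six-membered ring with one nitrogen. In it C8 stands between C3 and C4, C6 is bonded to C4, C3 still carries the nitro group, and C4 still carries the carbon with the two methyl groups.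

As drawn, from left to right, this step is a Diels-Alder reaction of a triazine or pyridazine with an alkyne in which dinitrogen leaves in the same kinetic step. From the saddle point the path followed at this level leads down to the aromatic ring and dinitrogen and passes the bicyclic adduct's geometry without stopping at a minimum.

You need two conventions for the numbers: what follows is electronic energy at B3LYP-D3(BJ)/def2-SVP in the gas phase, with each barrier counted from the complex of the two partners, wherever nothing else is named. Also, the bond orders are of Wiberg's kind, in the IAO basis and the charges are IAO charges.

Walk the path now, and look at the pair C3 and C8, the pair C6 and C4, and the ring bonds C3-N7 and N2-C6: the point at 1% of the stretch of the path in which the bonds change has an electronic energy at B3LYP-D3(BJ)/def2-SVP in the gas phase of 16.6 kcal/mol above the complex of the two partners, with 2.46 Å for C3-C8 (bond order 0.09), 2.57 Å for C6-C4 (0.08), 1.33 Å for C3-N7 (1.39), 1.34 Å for N2-C6 (1.44). Where does the transition state lie? The transition state is reached at 15% of the stretch of the path in which the bonds change. And how high is it? The calculation finds a barrier that comes to 24.4 kcal/mol above the complex of the two partners, in electronic energy at B3LYP-D3(BJ)/def2-SVP in the gas phase. Beside that figure stands a barrier that comes to 26.4 kcal/mol above the complex of the two partners, in electronic energy at ωB97M-V/def2-TZVP//B3LYP-D3(BJ)/def2-SVP in the gas phase. How far have the four bonds come at that saddle point? The four forming and breaking bonds have made 20% of their change in bond order at the transition state, on average: by that measure (under 40% early, over 60% late) it is early; where it lies on the way, in per cent of the stretch, is another measure. And how does C6-C4 stand against C3-N7 there, and C3-N7 against N2-C6? C6-C4 and C3-N7 are about equally far along at the transition state, and C3-N7 and N2-C6 are about equally far along at the transition state.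

Do the two new bonds, C3-C8 and C6-C4, change together or one after the other? Along the path C3-C8 and C6-C4 change together. And where do the two breaking bonds stand against C3-C8? Along the path C3-N7 lags behind C3-C8, and along the path N2-C6 lags behind C3-C8. What about C6-C4 against those same two bonds? Along the path C6-C4 changes before C3-N7, and along the path N2-C6 lags behind C6-C4. The path runs in two stages through a single transition state, with no minimum between them.

Now look once more at C3-C8, C6-C4, C3-N7 and N2-C6: the point at 25% of the stretch of the path in which the bonds change has an electronic energy at B3LYP-D3(BJ)/def2-SVP in the gas phase of 15.7 kcal/mol above the complex of the two partners, with 1.87 Å for C3-C8 (bond order 0.68), 2.03 Å for C6-C4 (0.59), 1.43 Å for C3-N7 (1.05), 1.42 Å for N2-C6 (1.12). From the point at 25% of that stretch the energy has 115.7 kcal/mol yet to fall to the minimum at the product end of the path. The calculation gives a reaction energy of -100.0 kcal/mol between the minima at the two ends of the path, in electronic energy at B3LYP-D3(BJ)/def2-SVP in the gas phase.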